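The bonds to make in `[CH:7]#[N+:6][CH2-:9].COC(=O)O[CH:5]=[C:8](C)C>>COC(=O)O[C@@H:5]1[CH:7]=[N:6][CH2:9][C:8]1(C)C` are C7-C5 and C9-C8. Read the labels across. C7 is the end of the three-atom unit C7, N6, C9 that carries one hydrogen, and C9 is its methylene end. The alkene carbons are C5, which carries the carbonate oxygen, and C8, which carries two methyl groups. C5-C8 drops to a single bond, and C7-N6 drops from a triple to a double bond. The ring in the product has five atoms, C5, C7, N6, C9 and C8, with the carbonate group still on C5 and both methyl groups still on C8. The step drawn here, read from left to right, is a 1,3-dipolar cycloaddition of a nitrile ylide to an alkene.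

For planning, I want two numbers from this pair of partners. How high is the barrier, and how much energy comes out over the whole step? And how far do those two numbers differ when the structures are rescored at other levels?

The saddle point and the minima on both sides were optimised at B3LYP-D3(BJ)/def2-SVP, and every other level here is a single point on those geometries. Before any energy, note that what follows is electronic energy at B3LYP-D3(BJ)/def2-SVP in the gas phase, with each barrier counted from the separated molecules, wherever nothing else is named. The starting number for this saddle point is a barrier of 8.7 kcal/mol at B3LYP-D3(BJ)/def2-SVP in the gas phase, in electronic energy, above the separated molecules. The whole step comes out with a -66.6 kcal/mol reaction energy at B3LYP-D3(BJ)/def2-SVP in the gas phase, in electronic energy, between the separate, relaxed molecules of the two sides.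

Now strip the dispersion term from that level. The single point on those geometries gives a barrier of 16.5 kcal/mol at B3LYP/def2-SVP//B3LYP-D3(BJ)/def2-SVP in the gas phase, in electronic energy, above the separated molecules. The whole step then comes to a -58.4 kcal/mol reaction energy at B3LYP/def2-SVP//B3LYP-D3(BJ)/def2-SVP in the gas phase, in electronic energy, between the separate, relaxed molecules of the two sides. At B3LYP-D3(BJ)/def2-SVP, in electronic energy, the D3(BJ) dispersion term lowers the barrier, counted from the separated molecules, by 7.8 kcal/mol.

Next comes the basis set, with the dispersion-corrected functional kept. One alternative basis set gives a barrier of 7.3 kcal/mol at B3LYP-D3(BJ)/6-31G(d)//B3LYP-D3(BJ)/def2-SVP in the gas phase, in electronic energy, above the separated molecules. Beside it stands a -70.2 kcal/mol reaction energy at B3LYP-D3(BJ)/6-31G(d)//B3LYP-D3(BJ)/def2-SVP in the gas phase, in electronic energy, between the separate, relaxed molecules of the two sides. In electronic energy in the gas phase, the change from B3LYP-D3(BJ)/def2-SVP to B3LYP-D3(BJ)/6-31G(d)//B3LYP-D3(BJ)/def2-SVP lowers the barrier, counted from the separated molecules, by 1.4 kcal/mol.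

The other basis set gives a barrier of 10.9 kcal/mol at B3LYP-D3(BJ)/def2-TZVP//B3LYP-D3(BJ)/def2-SVP in the gas phase, in electronic energy, above the separated molecules. For the whole step there is a -61.8 kcal/mol reaction energy at B3LYP-D3(BJ)/def2-TZVP//B3LYP-D3(BJ)/def2-SVP in the gas phase, in electronic energy, between the separate, relaxed molecules of the two sides. In electronic energy in the gas phase, the change from B3LYP-D3(BJ)/def2-SVP to B3LYP-D3(BJ)/def2-TZVP//B3LYP-D3(BJ)/def2-SVP raises the barrier, counted from the separated molecules, by 2.2 kcal/mol.

Two other functionals remain, each with its basis set named in its number. One of them gives a barrier of 11.8 kcal/mol at M06-2X/def2-TZVP//B3LYP-D3(BJ)/def2-SVP in the gas phase, in electronic energy, above the separated molecules. Its figure for the whole step is a -69.6 kcal/mol reaction energy at M06-2X/def2-TZVP//B3LYP-D3(BJ)/def2-SVP in the gas phase, in electronic energy, between the separate, relaxed molecules of the two sides. In electronic energy in the gas phase, the change from B3LYP-D3(BJ)/def2-SVP to M06-2X/def2-TZVP//B3LYP-D3(BJ)/def2-SVP raises the barrier, counted from the separated molecules, by 3.1 kcal/mol.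

The last single point on those geometries gives a barrier of 11.5 kcal/mol at ωB97X-D/6-311+G(d,p)//B3LYP-D3(BJ)/def2-SVP in the gas phase, in electronic energy, above the separated molecules. Its figure for the whole step is a -74.3 kcal/mol reaction energy at ωB97X-D/6-311+G(d,p)//B3LYP-D3(BJ)/def2-SVP in the gas phase, in electronic energy, between the separate, relaxed molecules of the two sides. In electronic energy in the gas phase, the change from B3LYP-D3(BJ)/def2-SVP to ωB97X-D/6-311+G(d,p)//B3LYP-D3(BJ)/def2-SVP raises the barrier, counted from the separated molecules, by 2.8 kcal/mol.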